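In the pyrone `O=c1[cH:8][cH:5][cH:6][cH:4]o1`, C4 is bonded to the ring oxygen and C8 to the carbonyl carbon, with C6 and C5 between them. In the partner `[CH2:2]=[CH:7]c1ccsc1`, C7 bears the thiophene ring and C2 is the methylene end. The step as drawn is `O=c1o[cH:4][cH:6][cH:5][cH:8]1.c1cc([CH:7]=[CH2:2])cs1>>O=C1O[C@@H:4]2[CH:6]=[CH:5][C@H:8]1[C@@H:7](c1ccsc1)[CH2:2]2`. As drawn, from left to right, this step is a Diels-Alder reaction of a 2-pyrone with an alkene. Two bonds form, C8-C7 and C4-C2. C7-C2, C4-C6 and C5-C8 drop to single bonds, and C5-C6 rises to a double bond.

The structures alone invite some reasoning about how these changes are shared out. The forecaster reasoned that the ring oxygen would push electron density onto C4, which is probably mistaken, since that oxygen's π donation goes mainly to C6 and C8. It reasoned that C4 should pair with C2 and that C4-C2 should run further along than C8-C7 at the transition state. The thiophene ring on C7 was expected to delay C8-C7. The forecaster expected a single stage with no intermediate along the way. The transition state was expected to be central. The forecaster reasoned that the barrier would carry the cost of the stabilization that the pyrone ring should give up, and that the alkene would be only weakly activated.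

The discussion now follows the path from the reactant end, and two conventions apply to it. For the energies, unless something else is named, barriers are counted from the complex of the two partners and given in electronic energy, in the gas phase, at B3LYP-D3(BJ)/def2-SVP. For the bonds, the charges are IAO charges and the bond orders are of Wiberg's kind, in the IAO basis. The atoms to watch on the climb are the two pairs C8 with C7 and C4 with C2. For C8-C7 and C4-C2, the point at 42% of the stretch of the path in which the bonds change has an electronic energy at B3LYP-D3(BJ)/def2-SVP in the gas phase of 22.0 kcal/mol above the complex of the two partners, with 2.45 Å for C8-C7 (bond order 0.27), 2.00 Å for C4-C2 (0.50).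

Where does the transition state lie? The blind forecast that the transition state would be central does not hold: judged by how far the bond changes have come, the transition state is early.

Do C4-C2 and C8-C7 change together, or one after the other? The forecast that C4-C2 would change before C8-C7 along the path holds: along the path C4-C2 changes before C8-C7. C4-C2 reaches half of its change at 42% of the stretch of the path in which the bonds change, and C8-C7 reaches half of its change at 60% of that stretch.

How high is the barrier? With the larger basis, the calculation arrives at a barrier that comes to 24.9 kcal/mol in electronic energy above the complex of the two partners at ωB97M-V/def2-TZVP//B3LYP-D3(BJ)/def2-SVP in the gas phase. The path itself has a barrier that comes to 22.0 kcal/mol in electronic energy above the complex of the two partners at B3LYP-D3(BJ)/def2-SVP in the gas phase. The blind forecast of 24.0 kcal/mol for the barrier in electronic energy above the complex of the two partners at B3LYP-D3(BJ)/def2-SVP in the gas phase was 2.0 kcal/mol too high, which counts as a hit.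

On the shape of the path, the blind forecast that the path would run in one stage holds: the path has a single stage.

Turning again to C8-C7 and C4-C2, the point at 76% of the stretch of the path in which the bonds change has an electronic energy at B3LYP-D3(BJ)/def2-SVP in the gas phase of 6.6 kcal/mol above the complex of the two partners, with 2.11 Å for C8-C7 (bond order 0.63), 1.60 Å for C4-C2 (0.92). At 76% of that stretch the path is not yet at its end: the energy there lies 22.2 kcal/mol above the minimum at the product end of the path. The calculation arrives at a -15.6 kcal/mol reaction energy in electronic energy between the minima at the two ends of the path at B3LYP-D3(BJ)/def2-SVP in the gas phase. This step's reaction energy is better taken from ωB97M-V/def2-TZVP, which on the same geometries gives -22.8 kcal/mol.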